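How high is the barrier of this step, and how far have its bonds come at the top of the climb?

Let us begin with what the forecaster could see, and what not. It could see the drawn structures and the list of bonds that change; it could see no number from the calculation. Stand in that same place and look at the reaction as drawn: `C[CH2:2][CH:7]=O.O=C[CH2:8]O>>O=C[CH:8](O)[CH:7]=O.C[CH3:2]`. Partner A is `O=C[CH2:8]O`, which bears H8 and C8, and partner B is `C[CH2:2][CH:7]=O`, which bears C2 and C7. In partner B the formyl carbon C7 is bonded to the methylene carbon C2, which carries a methyl group. In partner A the carbon C8 bears H8, a hydroxyl group and a formyl group. Reading the two sides against each other, C7-C2 and C8-H8 break, while C7-C8 and H8-C2 form. The formyl carbon C7 passes from C2 to C8, and H8 passes the opposite way, from C8 to C2. The reacting atoms C2, C7, C8 and H8 make up a ring of four atoms at the transition state.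

The forecaster reasoned that a thermal exchange of single bonds between saturated carbons was among the least favorable elementary steps one could draw. It argued that strongly directional orbitals would overlap poorly in a four-membered array, and it expected antibonding character to be unavoidable there. The forecaster judged that the pi system at C7 and the hydroxyl and formyl groups at C8 could soften the passage only a little. It expected no such help at C2, because H8 would arrive at a plain methylene carbon with no stabilizing neighbor. The forecaster guessed a figure for the barrier from these arguments. The forecaster expected little thermodynamic pull, since the product side should not be dramatically more stable than the reactants. It reasoned that an exchange of one carbon-carbon bond and one carbon-hydrogen bond for their equivalents would be nearly thermoneutral, and it expected the transition state to sit close to the middle of the path. The forecaster inferred from that position how far C7-C2 and C8-H8 would stretch, and it guessed a length for each.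

Now to the calculation, taken one item at a time. Barriers are counted from the complex of the two partners; unless something else is named they are given in electronic energy, in the gas phase, at B3LYP-D3(BJ)/def2-SVP. The balance of the whole step comes first: the calculation has a reaction energy of 1.5 kcal/mol in electronic energy between the minima at the two ends of the path at B3LYP-D3(BJ)/def2-SVP in the gas phase. The climb itself comes to a 78.7 kcal/mol barrier in electronic energy above the complex of the two partners at B3LYP-D3(BJ)/def2-SVP in the gas phase. The blind forecast of 75.0 kcal/mol for the barrier in electronic energy above the complex of the two partners at B3LYP-D3(BJ)/def2-SVP in the gas phase came out 3.7 kcal/mol too low.

Turn now to the bond that H8 leaves. Partner A has a C8-H8 distance of 1.11 Å at the reactant end of the path, and next comes a C8-H8 distance of 1.76 Å at the transition state. The forecast of 1.45 Å for C8-H8 came out 0.31 Å too short.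

The carbon-carbon bond that breaks lies in partner B. There the optimised structures have a C7-C2 distance of 1.50 Å at the reactant end of the path and a C7-C2 distance of 1.89 Å at the transition state. The forecast of 2.05 Å for C7-C2 came out 0.16 Å too long.

Of the two bonds that form, the optimised structure has an H8-C2 distance of 1.42 Å and a C7-C8 distance of 2.07 Å. The path has a single stage.

How far has each bond come? By bond order is meant the Wiberg bond order in the IAO basis, by charge the IAO charge. The two breaking bonds show C8-H8 with a bond order of 0.12 at the transition state and C7-C2 with a bond order of 0.48. The two forming bonds show H8-C2 with a bond order of 0.27 and C7-C8 with a bond order of 0.38. Between the partners, partner A has given up 0.12 e of charge at the transition state, and partner B has taken up 0.12 e of charge at the transition state. At the formyl carbon the calculation has 0.29 e on C7 at the reactant end of the path, and next comes 0.14 e on C7 at the transition state. In terms of progress, C8-H8 has covered 87% of the way to its product bond order, and C7-C2 has covered 53% of the way to its product bond order. On the forming side, C7-C8 has covered 40% of the way to its product bond order, and H8-C2 has covered 28% of the way to its product bond order. On average the four forming and breaking bonds stand at 52% of their change in bond order. The blind forecast that the transition state would be central holds: this is a central transition state.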